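The forecaster had the structures, the bonds that change, the level and the medium before it, and it saw no energy or length from the calculation. The reaction as drawn is `[C:8]([c:9]1ccc(cc1)C(=O)O)(=[CH2:5])c1cc2c(C(C)(C)CCC2(C)C)cc1Br.C[CH:2]C>>C1(CCC(C)(c2c1cc([C:8]([CH2:5][CH:2](C)C)[c:9]1ccc(cc1)C(=O)O)c(Br)c2)C)(C)C`. As drawn, the step is an attack of a carbon radical on the unsubstituted end of a vinyl arene. C5 is the methylene carbon of the substrate and C2 is the central carbon of the isopropyl radical. C8 carries two aryl rings: one, joined through C9, has a carboxylic acid group para to C8, and the other has a bromine ortho to C8 and a fused ring with four methyl groups. C5-C2 is the new bond, C5-C8 turns into a single bond, and in the product the unpaired electron stands on C8.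

The forecaster reasoned that a carbon-carbon sigma bond gained at the expense of the alkene pi bond should make the step clearly exothermic. It expected the transition state to be early. The forecaster thought that the ring at C9 would be the better conjugated aryl partner. It argued that this ring would accept spin density and would offer polar stabilisation to an electron-rich radical. The forecaster judged that the bromine would twist the other ring out of the alkene plane, and that this ring would add little conjugation. It pictured the substrate as a somewhat activated vinyl arene with extra radical stabilisation. The forecaster assumed that the two partners would be weakly bound to each other, and that this binding would add to the barrier as counted. It expected an early transition state to leave the forming C5-C2 bond long.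

The scale is gas-phase electronic energy, from the partners' complex. A neural network potential named OrbMol v2 produced both energies and geometries. The step as a whole comes with a -33.7 kcal/mol reaction energy between the path's two minima. This step has a barrier of 4.3 kcal/mol. The blind guess of 7.0 kcal/mol for the barrier lies 2.7 kcal/mol over the calculated value. The barrier is counted from a single arrangement and conformer of the partners, and a lower one is not ruled out.

The geometry comes next, beginning with the alkene bond of the substrate. The calculated structures show C5-C8 of length 1.33 Å in the path's first minimum, a C5-C8 distance of 1.36 Å in the transition structure and a C5-C8 distance of 1.50 Å at the path's product end. The link from C8 into the carboxylic acid ring shows C8-C9 measuring 1.49 Å at the reactant end of the path, a C8-C9 distance of 1.47 Å at the transition state and a C8-C9 distance of 1.41 Å at the product end. For the new bond, the optimised structures show a C5-C2 distance of 1.54 Å at the path's end and a C5-C2 distance of 2.35 Å at the transition state. The guess of 2.31 Å for C5-C2 is 0.04 Å shorter than the calculated value. The potential was trained to match ωB97M-V in def2-TZVPD.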